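`C/[CH:2]=[CH:5]/[CH:9]=[CH:1]\[C:4](C1CC1)=[C:8]=O`

Let us begin with the groups around the atoms that react. On the left of the board we have an open carbon chain that runs C2, C5, C9, C1, C4, C8. C2 carries a methyl group and one hydrogen. C8 is the central carbon of a ketene unit, doubly bonded to oxygen and to C4, and C4, right next to it, carries a cyclopropyl group. C5, C9 and C1 each carry one hydrogen. Three bonds of the chain are drawn double: C5-C2, C1-C9 and C8-C4. The whole change as drawn is `C/[CH:2]=[CH:5]/[CH:9]=[CH:1]\[C:4](C1CC1)=[C:8]=O>>C[C@@H:2]1[CH:5]=[CH:9][CH:1]=[C:4](C2CC2)[C:8]1=O`.

On the right stands a six-membered ring with a ketone oxygen on it, and the methyl and cyclopropyl groups are both still in place. Reading across the arrow, C8-C2 forms, and it is the one bond that does. As drawn, no bond breaks. C5-C2 drops to a single bond, C1-C9 drops to a single bond, and C8-C4 drops to a single bond. C9-C5 rises to a double bond, and C4-C1 rises to a double bond. On the right, C2 bears hydrogen, the methyl group, C5 and C8, four different substituents, and the drawing gives it a defined configuration. C8 now has single bonds to C2 and C4 and keeps its double bond to oxygen.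

As drawn, from left to right, this step is a six-electron ring closure of a dienylketene to a cyclohexa-2,4-dienone.

Now for the numbers that go with these structures. Unless something else is named, an energy here is an electronic energy at B3LYP-D3(BJ)/def2-SVP in the gas phase, and a barrier is counted from the minimum at the reactant end of the path. The bond orders are of Wiberg's kind, in the IAO basis and the charges are IAO charges.

We walk along the path from the left-hand structure. The path has a single stage. Where does the transition state lie? The transition state lies at 41% of the stretch of the path in which the bonds change. How high does the path stand there? The climb comes out as a barrier of 5.8 kcal/mol in electronic energy above the minimum at the reactant end of the path at B3LYP-D3(BJ)/def2-SVP in the gas phase. Beside it stands a barrier of 9.5 kcal/mol in electronic energy above the minimum at the reactant end of the path at ωB97M-V/def2-TZVP//B3LYP-D3(BJ)/def2-SVP in the gas phase. How far has the bond change come at that saddle point? Judged by how far the bond change has come at the transition state, 26% (under 40% early, over 60% late), the transition state is early; the per cent of the stretch says where it lies on the way, which is another measure.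

We turn to C8 and C2, the two atoms of the new bond: 50% into the stretch of the path in which the bonds change, the electronic energy at B3LYP-D3(BJ)/def2-SVP in the gas phase stands at 5.1 kcal/mol above the minimum at the reactant end of the path; C8-C2 is 2.14 Å long (bond order 0.37). Where on the path does C8-C2 reach half of its change? C8-C2 reaches half of its change at 57% of the stretch of the path in which the bonds change.

Our attention stays on C8-C2: 95% into the stretch of the path in which the bonds change, the electronic energy at B3LYP-D3(BJ)/def2-SVP in the gas phase stands at 17.6 kcal/mol below the minimum at the reactant end of the path; C8-C2 is 1.65 Å long (bond order 0.89). The point at 95% of that stretch is not the path's end: its energy stands 12.9 kcal/mol above the minimum at the product end of the path. The calculation gives a reaction energy of -30.5 kcal/mol in electronic energy between the minima at the two ends of the path at B3LYP-D3(BJ)/def2-SVP in the gas phase.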